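I begin with the drawing: `C1CC1[B:2](C1CC1)[CH2:1][C:7]#[N:4]>>C1CC1[B:2](C1CC1)[N:4]=[C:7]=[CH2:1]`. B2 carries two cyclopropyl groups and a cyanomethyl unit. C1 is the methylene end of that unit, C7 is the nitrile carbon and N4 is the nitrile nitrogen. The partner in this pair is `[N:4]#[C:7][CH2:1][B:2](c1ccco1)c1ccco1`. Its B2 carries two 2-furyl groups, and the cyanomethyl unit stays as it was. So the one change sits directly on boron, the atom that moves. I commit to the bonds: B2-N4 forms and B2-C1 breaks. C1-C7 rises to a double bond, and C7-N4 drops from a triple to a double bond.

What would one expect from these structures alone? The forecaster pictured boron bridging C1 and N4 as it accepted the nitrogen lone pair into its vacant orbital. It reasoned that two 2-furyl rings would conjugate into that orbital and stabilize the reactant. It expected part of that stabilization to be lost on the way to the transition state. It thought cyclopropyl groups would donate much more weakly and leave boron free to bend toward nitrogen. It concluded that the cyclopropyl member would have the lower barrier. It also guessed a size for the gap.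

What follows is electronic energy at ωB97M-V/def2-TZVP on geometries from B3LYP-D3(BJ)/def2-SVP in the gas phase wherever nothing else is named, with each barrier counted from the reactant at its lowest located minimum. The blind forecast that the cyclopropyl member would have the lower barrier holds: the barrier in electronic energy above the reactant at its lowest located minimum at ωB97M-V/def2-TZVP//B3LYP-D3(BJ)/def2-SVP in the gas phase for the cyclopropyl member, 31.0 kcal/mol, is lower than that for the 2-furyl member, 36.0 kcal/mol. On the size of the gap, the blind forecast of 2.0 kcal/mol for the gap by which the cyclopropyl member would lie below the other, both barriers taken in electronic energy above the reactant at its lowest located minimum at ωB97M-V/def2-TZVP//B3LYP-D3(BJ)/def2-SVP in the gas phase, came out 3.0 kcal/mol too small. Across the swap on B2, the barrier in electronic energy above the reactant at its lowest located minimum at ωB97M-V/def2-TZVP//B3LYP-D3(BJ)/def2-SVP in the gas phase of the 2-furyl member lies 5.0 kcal/mol above that of the cyclopropyl member.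

Now I look at each transition state. The swapped groups sit on B2. I ask about B2-C1 now, the bond leaving boron. B2-C1 at the transition state of the cyclopropyl member, 2.05 Å, is longer than that bond at the transition state of the 2-furyl member, 1.99 Å. Then B2-N4, the bond arriving at boron. The saddle points show B2-N4 at 1.72 Å and B2-C1 at 2.05 Å at the transition state of the cyclopropyl member, against B2-N4 at 1.73 Å and B2-C1 at 1.99 Å at the transition state of the 2-furyl member. Next I want the progress of these bonds, and the bond orders are of Wiberg's kind, in the IAO basis, at B3LYP-D3(BJ)/def2-SVP. Side by side, the two members are about the same in the B2-N4 distance, the mean share of their change in bond order that the two forming and breaking bonds have made and the synchronicity, all at the transition state. On position along the path, the transition state is central in both members.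

Where does the step end? The reaction energy in electronic energy between the reactant and the product, each at its lowest located minimum at ωB97M-V/def2-TZVP//B3LYP-D3(BJ)/def2-SVP in the gas phase for the cyclopropyl member, 2.2 kcal/mol, is lower than that for the 2-furyl member, 6.0 kcal/mol. Another pair of barriers belongs here: the barrier in electronic energy above the reactant at its lowest located minimum at B3LYP-D3(BJ)/def2-SVP in the gas phase for the 2-furyl member, 38.8 kcal/mol, is higher than that for the cyclopropyl member, 31.2 kcal/mol.

And the B2-C1 distance at the transition state beside the barrier?

In this pair the lower barrier in electronic energy above the reactant at its lowest located minimum at ωB97M-V/def2-TZVP//B3LYP-D3(BJ)/def2-SVP in the gas phase goes with the longer B2-C1 distance at the transition state.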